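What does this one step cost? `[c:4]1cc(c(c(c1OC[CH:8]=[CH2:1])Cl)C(c1ccc(-c2cc(c(OC)c(c2)Cl)Cl)s1)=O)F>>O(C)c1c(cc(-c2sc(cc2)C(c2c(c3[c:4]([CH2:1][CH:8]CO3)cc2F)Cl)=O)cc1Cl)Cl`

As drawn, the step is an attack of an aryl radical on an allyl group that closes a six-membered ring.

Which bonds have to change? On the left, C4 is the ring carbon that carries the radical and bears no hydrogen, and C1 is the terminal methylene carbon of the allyl group, double-bonded to C8. On the right, C1-C4 is a new bond, C1-C8 turns into a single bond, and C8 carries the radical. No bond is drawn as breaking.

What does the new bond build? The product carries a new six-membered ring, fused to the benzene ring and holding the ether oxygen.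

Which groups sit at the reacting atoms? One neighbour of C4 is a ring carbon with a hydrogen, and the carbon beyond it bears the fluorine. The other neighbour of C4 bears the allyl ether oxygen, and the carbon beyond it bears a chlorine. The ketone stands para to C4. On the allyl side, C1 bears only hydrogens, and C8 bears one hydrogen and the methylene linked to the oxygen.

How far apart are C1 and C4 at the saddle? The optimised structure shows C1-C4 of length 2.33 Å in the transition structure, and the new bond shows C1-C4 at 1.51 Å in the path's last minimum.

What happens to the double bond of the allyl group? The calculation finds C1-C8 measuring 1.32 Å at the reactant end of the path, C1-C8 at 1.35 Å at the saddle and C1-C8 at 1.48 Å at the end of the path.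

How high does the barrier lie? As to the energies, counting starts at the minimum at the start of the path, in gas-phase free energy (298 K and 1 atm, Grimme's treatment of low modes). Both geometries and energies come from OrbMol v2, a neural network potential. For this ring closure the computation finds a barrier of 5.7 kcal/mol. One starting conformer stands behind the barrier.

And where does the step end? The ring closure comes out with a reaction energy that comes to -38.1 kcal/mol from start to end of the path. The potential was built to copy ωB97M-V with def2-TZVPD.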